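`C[C:3](C)=[NH:1].C[C:5](=O)[NH2:2]`

Two methyl groups sit on C3 of acetone imine, `C[C:3](C)=[NH:1]`, and a double bond joins C3 to N1, which bears one hydrogen. In acetamide, `C[C:5](=O)[NH2:2]`, C5 bears a methyl group and a carbonyl oxygen, and a single bond joins it to N2, which bears two hydrogens. The step as drawn is `C[C:3](C)=[NH:1].C[C:5](=O)[NH2:2]>>C[C:5](=O)[NH:1][C:3](C)(C)[NH2:2]`. Its class: steps of two public data sets, computed anew, in which bonds between the same elements form, break and change their order in the same pattern.

The four atoms C3, N1, C5 and N2 carry every change in this step. C5-N2 breaks, so the amide nitrogen N2 parts from its carbonyl carbon. C3-N2 forms as a new bond, which joins that nitrogen to the imine carbon. N1-C5 forms as a new bond as well, which joins the imine nitrogen to the carbonyl carbon. C3-N1 drops to a single bond, and the carbon and nitrogen of the imine stay joined. The carbonyl oxygen and the methyl groups stand outside these changes, and no bond to hydrogen is among the bonds that change. At the saddle point the reacting atoms form a ring of four atoms, running C3, N1, C5, N2 and back to C3, and each side of that ring is one of the four bonds named above. New in the product, `C[C:5](=O)[NH:1][C:3](C)(C)[NH2:2]`, are the bonds C3-N2 and N1-C5: C3 now bears two methyl groups, N1 and N2; N2 is an amino group with its two hydrogens; N1, with its one hydrogen, stands between C3 and C5 and is now the nitrogen of the amide group.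

Geometries from B3LYP-D3(BJ)/def2-SVP; on them electronic energies in the gas phase, barriers from the separated molecules. This step's barrier reads 49.1 kcal/mol at B3LYP/def2-SVP and 42.7 kcal/mol at B3LYP-D3(BJ)/def2-SVP, a move by -6.4 kcal/mol. Among the 106 steps of its class computed alike the median move is -6.7 kcal/mol; between -8.1 kcal/mol and -5.1 kcal/mol lie eight of ten: this step lies inside that span. The barrier at B3LYP/def2-SVP with the class's median added came within 1.6 kcal/mol of the barrier at B3LYP-D3(BJ)/def2-SVP in eight of ten or more of these steps: allow for as much on a next step of the class. For this step too the sum came within the allowance: 42.4 kcal/mol, 0.3 kcal/mol from its barrier at B3LYP-D3(BJ)/def2-SVP; taken as it is, the barrier at B3LYP/def2-SVP misses that at B3LYP-D3(BJ)/def2-SVP by 6.4 kcal/mol; this step is one of the 106 steps counted.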